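`Clc1cccc([N+:6]([BH3-:5])=[CH2:8])c1>>Clc1cccc([N:6]([BH2:5])[CH3:8])c1`

`COc1ccc([N+:6]([BH3-:5])=[CH2:8])cc1>>COc1ccc([N:6]([BH2:5])[CH3:8])cc1`

Taken from left to right as drawn, the one reaction is a hydride shift from boron to carbon in the Lewis adduct of a borane and an imine and so is the other.

One group separates the two structures: the phenyl ring on N6 bears a chlorine in the 3-chlorophenyl member and a methoxy group in the 4-methoxyphenyl member. On the left-hand side of each reaction, N6 carries a formal positive charge and has a double bond to the methylene carbon C8 and a bond to B5, a boron with three hydrogens, one of them H5, and a formal negative charge. On the right-hand side stands a neutral molecule in which B5 has two hydrogens and C8 is a methyl carbon that includes H5. The changes between the named atoms are the same in both members: H5-C8 forms, B5-H5 is lost, and C8-N6 drops to a single bond. N6 is joined to one ring carbon. The chlorine stands on the ring carbon two ring bonds away from it, at the meta position, and the methoxy group on the ring carbon three ring bonds away from it, at the para position. Each group occupies that position on both sides of its reaction, away from N6 and from the ring carbon next to it.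

Either member's reaction energy is a difference between the reactant and the product, each at its lowest located minimum: right-hand side less left-hand side; what is compared throughout is the reaction energy at B3LYP-D3(BJ)/def2-SVP in the gas phase; the same structures, optimised at B3LYP-D3(BJ)/def2-SVP, are used for both kinds of energy, and the harmonic frequencies come from that level; lower means more negative or less positive, and a lower member is named only where the two differ by more than 1.0 kcal/mol; in the free energies the temperature is 298.15 K and each molecule is an ideal gas at 1 atm. The 3-chlorophenyl member's reaction energy in electronic energy amounts to -32.8 kcal/mol, the 4-methoxyphenyl member's to -30.4 kcal/mol; the difference comes to 2.4 kcal/mol, and the lower value belongs to the 3-chlorophenyl member. In free energy the 3-chlorophenyl member shows a reaction energy of -30.5 kcal/mol, the 4-methoxyphenyl member one of -28.4 kcal/mol; the difference comes to 2.1 kcal/mol, and the lower value belongs to the 3-chlorophenyl member. The difference, the 4-methoxyphenyl member's reaction energy less the 3-chlorophenyl member's, is what a formal exchange would cost or give: the 4-methoxyphenyl member's reaction forwards together with the 3-chlorophenyl member's backwards. The 3-chlorophenyl member's reaction energy shifts by +2.3 kcal/mol between electronic energy and free energy; the 4-methoxyphenyl member's shifts by +2.0 kcal/mol; the difference between the two changes by 0.3 kcal/mol, from +2.4 kcal/mol to +2.1 kcal/mol. For this class the count runs over 115 pairs, which draw on 80 reactions: one reaction energy shifts by 2.0 kcal/mol and a pair's difference by 0.6 kcal/mol (median sizes); in eight pairs out of ten the difference changes by 1.2 kcal/mol at most; a lower member is named in electronic energy in 79 pairs; in free energy that member stays lower in 63, gives way in none, and the call is too close in 16; that count includes this pair. For a pair of the class that was not counted, estimate the difference in free energy by the one in electronic energy; eight times out of ten the two lie within 1.2 kcal/mol; the lower member stays the lower in 63 of 79 pairs that can be ranked; one reaction energy alone shifts by 2.0 kcal/mol in the median, at least double the 0.6 kcal/mol of a difference; the 1.2 kcal/mol reflects how the differences scatter, not how accurate the harmonic treatment is. The rule, applied to this pair, misses by 0.3 kcal/mol, within the 1.2 kcal/mol allowed; the 3-chlorophenyl member stays the lower member, in electronic energy and in free energy.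

How often such an estimate holds was counted on some computed cases of the class; for further cases it may hold less often.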